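The two partners are `C#[C:9][C:8](=O)O` and `C=[C:7]=[C:5](C)C`. In the acid, C9 is the inner carbon of the ethynyl group and is joined directly to C8, the carbon of the carboxyl group. In the allene, C7 is the middle carbon of the cumulated pair of double bonds. On one side it carries an unsubstituted methylene end, on the other C5, which bears two methyl groups.

The product is `C#[C:9][C:5](C)(C)[C:7](=C)[C:8](=O)O`. Reading it against the partners, C5-C9 forms and C7-C8 forms, while C8-C9 breaks. The carboxyl group ends up on C7 and the ethynyl group on C5, which thereby becomes a quaternary carbon. C5-C7 drops to a single bond, and the methylene end keeps its double bond to C7. The reacting atoms C5, C7, C8 and C9 form a ring of four atoms at the transition state.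

Which bond would a reader of the structures expect to go first? The forecaster reasoned that C8 is an electrophilic carbon and that the middle carbon of an allene is the site that attacks an electrophile. It reasoned that such an attack would leave positive character on an allene end, and that C5 with its two methyl groups should carry it best. C7-C8 was therefore expected to change before C5-C9, with C5 then expected to pull the ethynyl carbon across from C8.

From this sequence the forecaster pictured a path in two stages through one saddle point, the carboxyl bond being made in one stage and the ethynyl group expected to shift in the other. The forecaster thought the transition state would be central. The forecaster argued that cutting a carbon-carbon single bond at a carboxyl carbon with no catalyst should be costly, and the climb it guessed was set accordingly.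

Two conventions come before any number. For the energies, unless something else is named, an energy here is an electronic energy at B3LYP-D3(BJ)/def2-SVP in the gas phase, and a barrier is counted from the complex of the two partners. For the bonds, by bond order is meant the Wiberg bond order in the IAO basis, by charge the IAO charge.

Where do the four ring atoms stand at the reactant end of the path? In the calculation, at 1% of the stretch of the path in which the bonds change the electronic energy at B3LYP-D3(BJ)/def2-SVP in the gas phase is 30.2 kcal/mol above the complex of the two partners, with C5-C9 at 2.69 Å (bond order 0.01), C7-C8 at 2.19 Å (0.14), C8-C9 at 1.46 Å (1.00).

The next thing to look at is the top of the climb. The computed path has a barrier of 63.8 kcal/mol in electronic energy above the complex of the two partners at B3LYP-D3(BJ)/def2-SVP in the gas phase. On the same geometries the second method yields a barrier of 64.8 kcal/mol in electronic energy above the complex of the two partners at ωB97M-V/def2-TZVP//B3LYP-D3(BJ)/def2-SVP in the gas phase. Regarding that height, the blind forecast of 40.0 kcal/mol for the barrier in electronic energy above the complex of the two partners at B3LYP-D3(BJ)/def2-SVP in the gas phase came out 23.8 kcal/mol too low.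

Where on the path does this top lie? The blind forecast that the transition state would be central holds: judged by how far the bond changes have come, the transition state is central.

Now the sequence of the two new bonds. The forecast that C7-C8 would change before C5-C9 along the path holds: along the path C5-C9 lags behind C7-C8.

How many stages does the path have? The forecast that the path would run in two stages does not hold: the path runs in one stage.

What remains is the product end, where the old link between the carboxyl and ethynyl carbons and the two new links can be inspected once more: at 96% of the stretch of the path in which the bonds change the electronic energy at B3LYP-D3(BJ)/def2-SVP in the gas phase is 1.3 kcal/mol below the complex of the two partners, with C5-C9 at 1.62 Å (bond order 0.94), C7-C8 at 1.50 Å (0.94), C8-C9 at 2.24 Å (0.07).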